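Look first at what is drawn on the board. The diene `C/[CH:8]=[CH:7]/[CH:2]=[CH2:5]` carries a methyl group on C8, and its other end, C5, is a bare methylene. The dienophile `O=C[C:3](Br)=[CH2:4]` has a methylene end at C4, while C3 next to it bears both the bromine and the aldehyde group.

What must happen? The two ends of the diene have to bond to the two carbons of the dienophile's double bond, and the reacting atoms form a ring of six atoms at the transition state. You can join them in two ways. In the ortho pairing, C5-C4 and C8-C3 form. In the meta pairing, C5-C3 and C8-C4 form. The ortho pairing, written out, is `C/[CH:8]=[CH:7]/[CH:2]=[CH2:5].O=C[C:3](Br)=[CH2:4]>>C[C@H:8]1[CH:7]=[CH:2][CH2:5][CH2:4][C@:3]1(Br)C=O`. The meta pairing is `C/[CH:8]=[CH:7]/[CH:2]=[CH2:5].O=C[C:3](Br)=[CH2:4]>>C[C@H:8]1[CH:7]=[CH:2][CH2:5][C@:3](Br)(C=O)[CH2:4]1`. Either way C2-C7 rises to a double bond, while C5-C2 and C7-C8 drop to single bonds, and C3-C4 drops to a single bond as well.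

Each pairing then comes in two shapes, exo and endo, all four of them with the aldehyde's carbonyl group s-cis to the dienophile's C3-C4 double bond. That gives you four paths from the same two molecules: the exo ortho path to `C[C@H]1C=CCC[C@]1(Br)C=O`, the endo ortho path to `C[C@H]1C=CCC[C@@]1(Br)C=O`, the exo meta path to `C[C@H]1C=CC[C@](Br)(C=O)C1` and the endo meta path to `C[C@H]1C=CC[C@@](Br)(C=O)C1`.

What would you guess with only these structures in hand? The forecaster reasoned that the aldehyde would make C4 the most electron-poor end of the dienophile. It reasoned that the methyl group would push electron density onto C5. Joining C5 to C4 should then be the best match, and the meta pairing should be a poorer one. The forecaster expected that this mismatch would put both meta paths above both ortho paths. Within each pairing the carbonyl should overlap with the developing diene system in the endo arrangement, and that overlap should be lost in the exo arrangement. The forecaster expected that the barriers would go up in this sequence: endo ortho, exo ortho, endo meta, exo meta.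

The level is ωB97M-V/def2-TZVP//B3LYP-D3(BJ)/def2-SVP in the gas phase and the energies are given in electronic energy, unless something else is named; a barrier is counted from the separated molecules. As to the sequence, the blind forecast that the barriers would rise in the order the endo ortho path, the exo ortho path, the endo meta path and the exo meta path holds as far as the calculation tells them apart: in rising order of the barrier in electronic energy above the separated molecules at ωB97M-V/def2-TZVP//B3LYP-D3(BJ)/def2-SVP in the gas phase: the endo ortho path, 13.8 kcal/mol; the exo ortho path, 15.6 kcal/mol, and the endo meta path, 15.8 kcal/mol, and the exo meta path, 16.6 kcal/mol, about the same.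

Now set the two ortho paths side by side. The barrier in electronic energy above the separated molecules at ωB97M-V/def2-TZVP//B3LYP-D3(BJ)/def2-SVP in the gas phase of the endo ortho path lies 1.8 kcal/mol below that of the exo ortho path. The endo ortho path is favoured over the exo ortho path, of the paths computed. And against the meta paths? The barrier in electronic energy above the separated molecules at ωB97M-V/def2-TZVP//B3LYP-D3(BJ)/def2-SVP in the gas phase of the endo ortho path lies 2.0 kcal/mol below that of the endo meta path. The barrier in electronic energy above the separated molecules at ωB97M-V/def2-TZVP//B3LYP-D3(BJ)/def2-SVP in the gas phase of the endo ortho path lies 2.8 kcal/mol below that of the exo meta path. Over the whole series, the calculation finds a range of 2.8 kcal/mol between the lowest and the highest value of the barrier in electronic energy above the separated molecules at ωB97M-V/def2-TZVP//B3LYP-D3(BJ)/def2-SVP in the gas phase in the series.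

What about the products of the four paths? In rising order of the reaction energy in electronic energy between the separate, relaxed molecules of the two sides at ωB97M-V/def2-TZVP//B3LYP-D3(BJ)/def2-SVP in the gas phase: the exo meta path, -47.7 kcal/mol, and the endo meta path, -47.6 kcal/mol, and the exo ortho path, -47.1 kcal/mol, and the endo ortho path, -46.8 kcal/mol, about the same.

Now look inside the transition states. The bond orders are of Wiberg's kind, in the IAO basis and the charges are IAO charges, at B3LYP-D3(BJ)/def2-SVP. How far have the new bonds come? The transition state is early in all four paths. On average the two forming bonds stand at 32% of their change in bond order at the transition state of the exo ortho path, and on average the two forming bonds stand at 31% of their change in bond order at the transition state of the endo ortho path. Turn to the meta paths: on average the two forming bonds stand at 35% of their change in bond order at the transition state of the exo meta path, and on average the two forming bonds stand at 34% of their change in bond order at the transition state of the endo meta path.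

Do the two new bonds form in step? In rising order of the synchronicity at the transition state: the endo ortho path, 0.48, and the exo ortho path, 0.49, about the same; the endo meta path, 0.63, and the exo meta path, 0.65, about the same. Which of the two has come further? On the ortho side, at the transition state of the exo ortho path, C5-C4 is further along than C8-C3, and at the transition state of the endo ortho path, C8-C3 is less advanced than C5-C4. On the meta side, at the transition state of the exo meta path, C8-C4 is further along than C5-C3, and at the transition state of the endo meta path, C8-C4 is further along than C5-C3.

Finally, take the level that supplied the geometries, and compare for yourself. There the endo ortho path has a 5.9 kcal/mol barrier in electronic energy above the separated molecules at B3LYP-D3(BJ)/def2-SVP in the gas phase on the endo ortho path. The exo ortho path has a 7.7 kcal/mol barrier in electronic energy above the separated molecules at B3LYP-D3(BJ)/def2-SVP in the gas phase on the exo ortho path. The endo meta path shows an 8.9 kcal/mol barrier in electronic energy above the separated molecules at B3LYP-D3(BJ)/def2-SVP in the gas phase on the endo meta path. The exo meta path shows a 9.8 kcal/mol barrier in electronic energy above the separated molecules at B3LYP-D3(BJ)/def2-SVP in the gas phase on the exo meta path.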